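Let us start with what is drawn on the board: `O=[N+]([O-])c1ccc([C:3]#[N+:6][CH2-:7])cc1` and `CC[C:9]#[CH:5]`. In the ring-bearing molecule, C3 carries the nitrophenyl ring and is triply bonded to N6, and N6 in turn holds C7, a bare methylene end with the formal negative charge. In its partner, C9 carries the ethyl group, C5 carries a single hydrogen, and a triple bond joins the two. So each molecule offers two reacting ends, and we can pair them in two ways.

Pairing C3 with C5 and C7 with C9 forms C3-C5 and C7-C9. We call this the substituted carbon at unsubstituted carbon path, `O=[N+]([O-])c1ccc([C:3]#[N+:6][CH2-:7])cc1.CC[C:9]#[CH:5]>>CC[C:9]1=[CH:5][C:3](c2ccc([N+](=O)[O-])cc2)=[N:6][CH2:7]1`. Pairing C3 with C9 and C7 with C5 forms C3-C9 and C7-C5, and this is the substituted carbon at substituted carbon path, `O=[N+]([O-])c1ccc([C:3]#[N+:6][CH2-:7])cc1.CC[C:9]#[CH:5]>>CC[C:9]1=[CH:5][CH2:7][N:6]=[C:3]1c1ccc([N+](=O)[O-])cc1`. Each product holds a five-membered ring. In `CC[C:9]1=[CH:5][C:3](c2ccc([N+](=O)[O-])cc2)=[N:6][CH2:7]1`, C5 stands between the carbons bearing the two groups; in `CC[C:9]1=[CH:5][CH2:7][N:6]=[C:3]1c1ccc([N+](=O)[O-])cc1`, C3 and C9 are directly bonded.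

What could we say from the structures alone? The forecaster reasoned that the occupied frontier orbital of the ring-bearing molecule would have its largest coefficient on C3. It reasoned that the accepting orbital of the partner would have its larger coefficient on C5. The forecaster argued that the pairing of C3 with C9 would force the nitrophenyl ring and the ethyl chain close together at the transition state. The forecaster expected that the substituted carbon at unsubstituted carbon path would have the lower barrier.

The level is ωB97M-V/def2-TZVP//B3LYP-D3(BJ)/def2-SVP in the gas phase, the energies are given in electronic energy and a barrier is counted from the separated molecules, unless something else is named. The blind forecast that the substituted carbon at unsubstituted carbon path would have the lower barrier does not hold: the barrier in electronic energy above the separated molecules at ωB97M-V/def2-TZVP//B3LYP-D3(BJ)/def2-SVP in the gas phase on the substituted carbon at substituted carbon path, 8.5 kcal/mol, and that on the substituted carbon at unsubstituted carbon path, 9.5 kcal/mol, are about the same.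

Now we walk to the saddle points, and we need our measures for that: charges are IAO charges and bond orders are Wiberg bond orders in the IAO basis, at B3LYP-D3(BJ)/def2-SVP. We take the substituted carbon at unsubstituted carbon path, with its two new bonds to follow. C3-C5 has covered 19% of the way to its product bond order at the transition state of the substituted carbon at unsubstituted carbon path, and C7-C9 has covered 19% of the way to its product bond order. At the transition state of the substituted carbon at unsubstituted carbon path, C7-C9 and C3-C5 are about equally far along. We put the same question to the substituted carbon at substituted carbon path. C3-C9 has covered 18% of the way to its product bond order at the transition state of the substituted carbon at substituted carbon path, and C7-C5 has covered 21% of the way to its product bond order. At the transition state of the substituted carbon at substituted carbon path, C7-C5 and C3-C9 are about equally far along. Setting the two paths on one line, the transition state is early in both paths.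

With both saddle points on the board, we can put the two barriers side by side. The barrier in electronic energy above the separated molecules at ωB97M-V/def2-TZVP//B3LYP-D3(BJ)/def2-SVP in the gas phase of the substituted carbon at unsubstituted carbon path and that of the substituted carbon at substituted carbon path lie 1.0 kcal/mol apart, which counts as about the same. The substituted carbon at substituted carbon path and the substituted carbon at unsubstituted carbon path lie too close to name a winner.

Next we ask about the atoms at the reacting ends of the ring-bearing molecule. The two paths are about the same in the charge on C3 and the charge on C7, all at the transition state. We turn to the two carbons of the partner. On the substituted carbon at unsubstituted carbon path we find a charge of -0.26 e on C5 at the transition state of the substituted carbon at unsubstituted carbon path and a charge of -0.06 e on C9. The substituted carbon at substituted carbon path shows a charge of -0.27 e on C5 at the transition state of the substituted carbon at substituted carbon path and a charge of -0.05 e on C9.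

Then we look past the saddle points to the two rings. Setting the products beside each other, the reaction energy in electronic energy between the separate, relaxed molecules of the two sides at ωB97M-V/def2-TZVP//B3LYP-D3(BJ)/def2-SVP in the gas phase on the substituted carbon at substituted carbon path, -95.4 kcal/mol, is higher than that on the substituted carbon at unsubstituted carbon path, -97.9 kcal/mol. Last on the board, the barrier in electronic energy above the separated molecules at B3LYP-D3(BJ)/def2-SVP in the gas phase on the substituted carbon at unsubstituted carbon path, 6.5 kcal/mol, is higher than that on the substituted carbon at substituted carbon path, 5.4 kcal/mol.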